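For the step `C1COC([C:1]2=[CH:5][CH:7]=[CH:9][C@H:2]2[SiH3:8])O1>>C1COC([C@@:1]2([SiH3:8])[CH:2]=[CH:9][CH:7]=[CH:5]2)O1`, how far along its path does the saddle point lie, how does that position go with the reaction energy, and where does this step stand among its like?

The bonds to be made and broken are two: Si8-C1 forms and Si8-C2 breaks. As drawn, from left to right, this step is a [1,5]-sigmatropic shift of a silyl group around a cyclopentadiene ring.

Reactant and product are isomers, and each holds a five-membered carbon ring. In the reactant this ring runs from C1 through C5, C7, C9 and C2 back to C1. Its two drawn double bonds are C1-C5 and C7-C9, and the single bond C5-C7 joins them into a diene that ends at C1 and C9. C2 is the saturated ring carbon of the reactant. It carries the silyl group, through Si8, and one hydrogen. C1 carries no hydrogen. Its substituent is a dioxolane ring, attached through the acetal carbon, the carbon that stands between the two oxygens of that ring. C5, C7 and C9 each carry one hydrogen.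

C1 and C2 are neighbours, joined by a single bond in both structures. The silyl group therefore passes between two adjacent ring carbons. The carbon it leaves, C2, bears a hydrogen, and the carbon it reaches, C1, bears the dioxolane ring. Si8 keeps its three hydrogens from end to end, and the dioxolane ring stays attached to C1 with all of its own bonds intact.

The ring has to rearrange its double bonds around this shift. C2-C9 rises to a double bond, and C5-C7 rises to a double bond. C1-C5 drops to a single bond, and C7-C9 drops to a single bond. In the product, C1 is the saturated ring carbon. It bears both the silyl group and the dioxolane ring, and it has no hydrogen. C2 now bears its hydrogen alone and is a doubly bonded ring carbon. The diene of the product runs through C2, C9, C7 and C5, and both of its ends are joined to C1.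

A bond's progress is the share made of its change in Wiberg bond order from end to end of the path; the energies, electronic, in the gas phase, at B3LYP-D3(BJ)/def2-SVP, count from the minimum at the reactant end of the path. The barrier comes to 14.3 kcal/mol, the reaction energy to +2.5 kcal/mol. At the saddle point Si8-C1 measures 2.19 Å (bond order 0.38) and Si8-C2 measures 2.14 Å (bond order 0.45). There the two forming and breaking bonds have come 47% of their way on the mean; in its class, 152 steps computed alike, the median is 51% and eight of ten lie between 49% and 54%: this step lies under the lower end of that span. Of these steps the half with a reaction energy of +1.4 kcal/mol or under has its saddle points at a median of 50%, the other half at 52%: in this class the bonds have come less far at the saddle points of the steps with the lower reaction energies; this step is of the half with the higher reaction energies. Three classes, computed alike and ordered by their median reaction energies, each with that median and, behind it, the median of how far the bonds have come at its saddle points: 223 steps of the kind a 1,3-dipolar cycloaddition of a nitrone to an alkyne: -43.3 kcal/mol, 31%; 657 steps of the kind a 1,3-dipolar cycloaddition of a diazo compound to an alkene: -23.3 kcal/mol, 34%; this step's own class, 152 steps: +1.4 kcal/mol, 51%. In this step's class the bonds have come within 3 points of the class's median in eight of ten or more of the steps: so much to allow for on a next step of the class; less far the lower that next step's reaction energy. At the more reliable ωB97M-V/def2-TZVP the median reaction energy for the 1,3-dipolar cycloaddition of a diazo compound to an alkene would be about -31 kcal/mol in place of -23.3 kcal/mol.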